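Here is the problem for today: `C[O:4][C@:1](C)(O)[NH:6][CH2:2]N>>[H]/[N:6]=[C:1](/C)O.C[O:4][CH2:2]N`. How high is the barrier of this step, and which of C2-N6 and C2-O4 is further along at the transition state? For the convention, unless something else is named, an energy here is an electronic energy at B3LYP-D3/TZVP in the gas phase, and a barrier is counted from the reactant as the data set optimised it on its own. The energies are the RGD1 data set's own, at B3LYP-D3/TZVP; the set assigned the saddle point to this reaction with a trained classifier and reports no path followed from it at a DFT level; bond orders and charges are ours, at B3LYP-D3(BJ)/def2-SVP on the data set's geometries.

Now the solution, and you begin with the drawing. In the reactant, C1 is a carbon with four different neighbours: a methyl group, a hydroxyl group, the methoxy oxygen O4 and the nitrogen N6. N6 in turn holds the methylene carbon C2, and C2 holds an amino group. Look at the products next. One of them keeps C1, its methyl group, its hydroxyl group and N6, and there C1-N6 rises to a double bond. The other product has the methoxy oxygen on the methylene carbon. What has to change, then? C2-O4 forms, C2-N6 breaks, and C1-O4 breaks. No hydrogen changes its place: N6 has one hydrogen on both sides.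

Which atoms take part? C1, O4, C2 and N6, and you can see that they close a ring of four atoms at the saddle point. The methylene carbon exchanges N6 for O4, while C1 gives up O4. What does that ring look like? The calculation gives C2-O4 at 2.31 Å and C2-N6 at 2.57 Å and C1-O4 at 1.62 Å at the transition state.

How far has each bond changed? One word on the measures: the bond orders are of Wiberg's kind, in the IAO basis and the charges are IAO charges, at B3LYP-D3(BJ)/def2-SVP on the data set's geometries. For the methylene carbon the calculation finds a C2-N6 bond order of 0.26 at the transition state and a C2-O4 bond order of 0.19. As shares of the change, C2-N6 stands at 75% of its change in bond order, and C2-O4 stands at 20% of its change in bond order. That brings you to the second thing asked: at the transition state, C2-O4 is less advanced than C2-N6. And the bond from C1 to the methoxy oxygen? There C1-O4 stands at 31% of its change in bond order at the transition state, and C2-N6 is further along than C1-O4 at the transition state. The bond that becomes double shows a C1-N6 bond order of 1.30 at the transition state. Where is the saddle point placed as a whole? Here the three forming and breaking bonds have made 42% of their change in bond order on average, and the transition state is central.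

How high is the climb? The calculation gives a barrier of 64.3 kcal/mol in electronic energy at B3LYP-D3/TZVP in the gas phase (above the reactant as the data set optimised it on its own). And what of the two sides against each other? The calculation gives a reaction energy of 6.7 kcal/mol in electronic energy at B3LYP-D3/TZVP in the gas phase (between the molecules of the two sides, each as the data set optimised it on its own). For the way back it gives a reverse barrier of 57.5 kcal/mol in electronic energy at B3LYP-D3/TZVP in the gas phase (above the separate products, each as the data set optimised it on its own).

The answer: a barrier of 64.3 kcal/mol in electronic energy at B3LYP-D3/TZVP in the gas phase (above the reactant as the data set optimised it on its own); C2-N6 further along than C2-O4 at the transition state.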